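`C=[CH:1][CH:7](C)[C:4](N)=[O:6].[OH2:9]`

C4-C1, C7-O9, O6-H9, C7-C1, O9-H9 and C4-O6 are the bonds to track in `C=[CH:1][CH:7](C)[C:4](N)=[O:6].[OH2:9]>>C=[CH:1][C:4](N)([OH:6])[CH:7](C)[OH:9]`. In this step, as in every member of its class, a carbon-carbon bond forms, a carbon-oxygen bond forms, a hydrogen-oxygen bond forms, a carbon-carbon bond breaks, a hydrogen-oxygen bond breaks and a carbon-oxygen double bond becomes a single bond; the members are steps that start from two molecules, all from a public data set and recomputed here. Membership goes by the changing bonds and by which of them share an atom, not by what else the molecules bear; the largest member has 10 non-hydrogen atoms.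

The amide `C=[CH:1][CH:7](C)[C:4](N)=[O:6]` has C4 as its carbonyl carbon, double-bonded to O6 and bearing the amide nitrogen and C7. C7 carries a methyl group, one hydrogen and C1. C1 is a vinyl carbon with one hydrogen, double-bonded to a methylene end. The partner `[OH2:9]` is water: O9 carries H9 and one further hydrogen. On the carbon side, C7-C1 breaks and C4-C1 forms, which joins the vinyl carbon to the carbonyl carbon. Water is split at O9-H9, which breaks: H9 goes to O6 in the new O6-H9 bond, and O9 goes to C7 in the new C7-O9 bond. C4-O6 drops to a single bond. At the saddle point C7, C1, C4, O6, H9 and O9 make a ring of six atoms. In the product `C=[CH:1][C:4](N)([OH:6])[CH:7](C)[OH:9]`, C4 now bears a hydroxyl group, the amide nitrogen, the vinyl group and C7, and C7 bears a hydroxyl group in place of the vinyl group.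

The two barriers told here count from the separated molecules; in this class two molecules meet at the saddle point; all at B3LYP-D3(BJ)/def2-SVP, geometries and harmonic frequencies too, as ideal gases at 298.15 K and 1 atm each. From electronic to Gibbs free energy a barrier adds three changes: zero-point energy, thermal enthalpy, and entropy times minus the temperature. In electronic energy the barrier is 70.7 kcal/mol, in free energy 81.2 kcal/mol: this step's correction comes to +10.5 kcal/mol. By itself the entropy term is +11.7 kcal/mol: two molecules that moved freely are one unit at the saddle point, and that motion is now vibration. +10.9 kcal/mol is the median correction over 33 of the class's steps, and +9.7 kcal/mol to +11.7 kcal/mol holds four in five of them; the step told here lies inside that range. With only the electronic barrier of a further step in hand: add 10.9 kcal/mol, keep 1.2 kcal/mol as margin; at least four of five counted steps lay inside. Here: 81.6 kcal/mol by the sum, 81.2 kcal/mol by the calculation: 0.4 kcal/mol apart, inside the margin.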